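`C=C[N:4]=[N+:9]=[N-:3].CCO[C:7]1=[CH:2]CCC1`

The ring in which the bonds change has five atoms, N4, N9, N3, C7 and C2, and the step that builds it is drawn as `C=C[N:4]=[N+:9]=[N-:3].CCO[C:7]1=[CH:2]CCC1>>C=C[N:4]1[N:9]=[N:3][C@:7]2(OCC)CCC[C@H:2]12`. Three of these atoms form the nitrogen chain of the first molecule, where N4 carries a vinyl group, N9 a formal positive charge and N3 a formal negative charge. The other two are the carbons of the double bond in the second molecule, a five-membered carbocycle in which C7 bears an ethoxy group and C2 a hydrogen. The step drawn here, read from left to right, is a 1,3-dipolar cycloaddition of an azide to an alkene. Two bonds form, N4-C2 and N3-C7, which join the chain to the carbocycle at both of its ends. As drawn, N4-N9 drops to a single bond, and C2-C7 drops to a single bond. The formal charges are gone on the right-hand side.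

How high is the climb to this saddle point? How far does that figure move when the level of theory is changed on the same geometries, and what does a continuum medium do to it? One saddle point can carry several correct numbers, so each needs its terms. The setting, unless another is named: electronic energy, ωB97M-V/def2-TZVP//B3LYP-D3(BJ)/def2-SVP, the gas phase, with a barrier measured from the separated molecules. Counted in this way, the calculation finds a 23.5 kcal/mol barrier at ωB97M-V/def2-TZVP//B3LYP-D3(BJ)/def2-SVP in the gas phase, in electronic energy, above the separated molecules.

The other levels come next, beside this figure: with the saddle point and the minima on both sides kept as optimised at B3LYP-D3(BJ)/def2-SVP, the barrier in electronic energy above the separated molecules in the gas phase comes to 16.0 kcal/mol at B3LYP-D3(BJ)/def2-SVP, 20.3 kcal/mol at PBE0-D3(BJ)/def2-TZVP, 21.3 kcal/mol at ωB97X-D/def2-SVP and 23.5 kcal/mol at ωB97M-V/def2-TZVP. Two of these values can also be read as offsets from the level that supplied the geometries. With B3LYP-D3(BJ)/def2-SVP as the reference, PBE0-D3(BJ)/def2-TZVP//B3LYP-D3(BJ)/def2-SVP gives a barrier, counted from the separated molecules, that is 4.3 kcal/mol higher, in electronic energy in the gas phase. With B3LYP-D3(BJ)/def2-SVP as the reference, ωB97X-D/def2-SVP//B3LYP-D3(BJ)/def2-SVP gives a barrier, counted from the separated molecules, that is 5.3 kcal/mol higher, in electronic energy in the gas phase.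

The last variation is the medium, taken with two continuum models for each of two solvents. For the first solvent, at B3LYP-D3(BJ)/def2-SVP, in electronic energy, a conductor-like polarizable continuum model of acetonitrile in place of the gas phase moves the barrier, counted from the separated molecules, by 0.8 kcal/mol: the two values count as about the same; at B3LYP-D3(BJ)/def2-SVP, in electronic energy, the SMD (solvation model based on density) continuum model of acetonitrile in place of the gas phase moves the barrier, counted from the separated molecules, by 0.5 kcal/mol: the two values count as about the same. For the second, at B3LYP-D3(BJ)/def2-SVP, in electronic energy, a conductor-like polarizable continuum model of toluene in place of the gas phase moves the barrier, counted from the separated molecules, by 0.5 kcal/mol: the two values count as about the same; at B3LYP-D3(BJ)/def2-SVP, in electronic energy, the SMD (solvation model based on density) continuum model of toluene in place of the gas phase moves the barrier, counted from the separated molecules, by 0.6 kcal/mol: the two values count as about the same.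

Past the saddle point lies the product, `C=C[N:4]1[N:9]=[N:3][C@:7]2(OCC)CCC[C@H:2]12`, where the new ring shares C2-C7 with the carbocycle and the vinyl group stays on N4. What does the whole step release or cost? The step has a reaction energy of -26.6 kcal/mol at B3LYP-D3(BJ)/def2-SVP in the gas phase, in electronic energy, between the minima at the two ends of the path. The path shows a reaction energy of -31.7 kcal/mol at ωB97M-V/def2-TZVP//B3LYP-D3(BJ)/def2-SVP in the gas phase, in electronic energy, between the minima at the two ends of the path.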